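The forecaster could see the structures of one step, the bonds that change, the level and the medium. It could see none of the calculated numbers. The step is this one: `O=S(=O)(N)c1[cH:2][cH:6][c:3](cc1)N1[C@@H](c2cc(ccc2)F)SCC1=O.[CH3:1]>>c1c([C@@H]2N([C:3]3=CC=C([CH:2][C@H:6]3[CH3:1])S(N)(=O)=O)C(=O)CS2)cccc1F`

The step is an attack of a small carbon radical at a carbon of a six-membered aromatic ring.

What does the drawing hold? C1 is the carbon of the methyl radical. C6 is a ring carbon bearing one hydrogen, and it stands between C2 and C3. C3 bears the nitrogen of a five-membered ring, which also holds a sulfur atom and a carbonyl group. The sulfonamide group stands on the ring carbon next to C2. In the product C6-C1 is the new bond, and C6 carries the methyl group and its hydrogen. C2-C6 and C6-C3 each drop to a single bond there, and the unpaired electron is drawn on C2.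

How high should the barrier be? The forecaster reasoned that the new carbon-carbon bond should more than repay the lost aromatic stabilization. It expected an exothermic step with an early transition state. It thought the unpaired electron should spread over C2, C3 and the ring carbon para to C6. The forecaster judged that the nitrogen on C3 should offer modest stabilization from a twisted ring. The forecaster expected the sulfonamide group to give little spin stabilization but slight electronic help to the weakly nucleophilic methyl radical. It expected an electronic barrier close to that of plain benzene or slightly below it. The forecaster reasoned that the main part of the free energy barrier should come from the translational and rotational entropy lost when two separate species combine.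

What length should the new bond have? The forecaster reasoned that an early transition state should leave C6-C1 long.

How high is the step in the calculation? The measure is gas-phase free energy (298 K and 1 atm, low modes after Grimme), from the separate molecules. Behind both energies and geometries stands the neural network potential OrbMol v2. The step comes out with a barrier of 17.3 kcal/mol. The blind forecast of 16.5 kcal/mol for the barrier lies 0.8 kcal/mol under the calculated value. One starting conformer lies behind the barrier.

What is the energy balance of the step? It stands at a -5.9 kcal/mol reaction energy between the separate, relaxed molecules of the two sides.

What of the ring bonds at C6? The computed geometry shows C2-C6 of length 1.38 Å at the start of the path and a C6-C3 distance of 1.40 Å at the path's start. Next come a C2-C6 distance of 1.41 Å at the transition state and a C6-C3 distance of 1.42 Å in the transition state. Then come a C2-C6 distance of 1.50 Å in the path's last minimum and a C6-C3 distance of 1.51 Å at the product end.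

How long is the new bond? The computed structures give C6-C1 of length 1.54 Å at the product end and a C6-C1 distance of 2.19 Å in the transition state. The guess of 2.30 Å for C6-C1 is 0.11 Å longer than the calculated value. The potential was built to copy ωB97M-V in def2-TZVPD. To match DFT on steps of this kind, the energy of the separated reactants was raised by four tenths of a kcal/mol.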